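The case is the step `CO[c:8]1o[cH:3][cH:4][cH:7]1.Fc1c(F)c(F)c(C[CH:9]=[O:6])c(F)c1F>>CO[C@@:8]12O[C@@H:3]([CH:4]=[CH:7]1)[O:6][C@@H:9]2Cc1c(F)c(F)c(F)c(F)c1F`. On the five-membered ring, C8 carries the methoxy group and C3 carries a hydrogen, and the ring oxygen stands between these two carbons. C7 and C4 are the remaining ring carbons, with C7 bonded to C8 and C4 bonded to C3. On the partner, C9 is the aldehyde carbon, double-bonded to O6, and a methylene group links it to the pentafluorophenyl ring. As drawn, from left to right, this step is a hetero-Diels-Alder reaction of a diene with a heterodienophile. Two bonds form, C8-C9 and C3-O6. C9-O6 drops to a single bond, and so do C8-C7 and C4-C3, while C7-C4 rises to a double bond. At the saddle point the reacting atoms form a ring of six atoms, and the transition state is exo.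

How high does this saddle point lie, and how far does that number differ from one level to another? The level is B3LYP-D3(BJ)/def2-SVP in the gas phase, the energies are given in electronic energy and a barrier is counted from the separated molecules, unless something else is named. The saddle point and the minima on both sides were optimised at B3LYP-D3(BJ)/def2-SVP, and every other level is a single point on those geometries. For the optimised structures, the calculation finds a barrier of 19.3 kcal/mol above the separated molecules, in electronic energy at B3LYP-D3(BJ)/def2-SVP in the gas phase. The first single point yields a barrier of 28.8 kcal/mol above the separated molecules, in electronic energy at B3LYP/def2-SVP//B3LYP-D3(BJ)/def2-SVP in the gas phase. A different functional, on a triple-zeta basis set, brings a barrier of 21.4 kcal/mol above the separated molecules, in electronic energy at PBE0-D3(BJ)/def2-TZVP//B3LYP-D3(BJ)/def2-SVP in the gas phase. The next single point comes to a barrier of 21.8 kcal/mol above the separated molecules, in electronic energy at ωB97X-D/def2-SVP//B3LYP-D3(BJ)/def2-SVP in the gas phase. One functional then appears with two basis sets, and the first of these yields a barrier of 21.6 kcal/mol above the separated molecules, in electronic energy at M06-2X/6-311+G(d,p)//B3LYP-D3(BJ)/def2-SVP in the gas phase. The second brings a barrier of 24.8 kcal/mol above the separated molecules, in electronic energy at M06-2X/def2-TZVP//B3LYP-D3(BJ)/def2-SVP in the gas phase.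

What separates the two sides of the step at these levels? The optimised minima give a 0.0 kcal/mol reaction energy between the separate, relaxed molecules of the two sides, in electronic energy at B3LYP-D3(BJ)/def2-SVP in the gas phase. The first single point gives an 8.4 kcal/mol reaction energy between the separate, relaxed molecules of the two sides, in electronic energy at B3LYP/def2-SVP//B3LYP-D3(BJ)/def2-SVP in the gas phase. The next two entries are a -2.9 kcal/mol reaction energy between the separate, relaxed molecules of the two sides, in electronic energy at PBE0-D3(BJ)/def2-TZVP//B3LYP-D3(BJ)/def2-SVP in the gas phase and a -3.6 kcal/mol reaction energy between the separate, relaxed molecules of the two sides, in electronic energy at ωB97X-D/def2-SVP//B3LYP-D3(BJ)/def2-SVP in the gas phase. The pair of basis sets gives a -3.9 kcal/mol reaction energy between the separate, relaxed molecules of the two sides, in electronic energy at M06-2X/6-311+G(d,p)//B3LYP-D3(BJ)/def2-SVP in the gas phase. Its second member stands at a -1.4 kcal/mol reaction energy between the separate, relaxed molecules of the two sides, in electronic energy at M06-2X/def2-TZVP//B3LYP-D3(BJ)/def2-SVP in the gas phase.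

How large is each shift of the barrier, taken in the same order? At B3LYP-D3(BJ)/def2-SVP, in electronic energy, the D3(BJ) dispersion term lowers the barrier, counted from the separated molecules, by 9.5 kcal/mol. For the triple-zeta single point that opened the second group, set against B3LYP-D3(BJ)/def2-SVP, PBE0-D3(BJ)/def2-TZVP//B3LYP-D3(BJ)/def2-SVP raises the barrier, counted from the separated molecules, by 2.1 kcal/mol; both barriers are in electronic energy in the gas phase. For the next entry, set against B3LYP-D3(BJ)/def2-SVP, ωB97X-D/def2-SVP//B3LYP-D3(BJ)/def2-SVP raises the barrier, counted from the separated molecules, by 2.5 kcal/mol; both barriers are in electronic energy in the gas phase. For the first of the two basis sets, set against B3LYP-D3(BJ)/def2-SVP, M06-2X/6-311+G(d,p)//B3LYP-D3(BJ)/def2-SVP raises the barrier, counted from the separated molecules, by 2.3 kcal/mol; both barriers are in electronic energy in the gas phase. For the second, set against B3LYP-D3(BJ)/def2-SVP, M06-2X/def2-TZVP//B3LYP-D3(BJ)/def2-SVP raises the barrier, counted from the separated molecules, by 5.5 kcal/mol; both barriers are in electronic energy in the gas phase.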